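`C/[N:5]=[CH:7]/[CH:1]=[C:9](/C(F)(F)F)[O:4][C:8](C)=O`

Start with the groups on the left-hand structure: a methyl group sits on the imine nitrogen N5, and an acetyl group sits on the oxygen O4, with C8 as its carbonyl carbon. O4 is attached to C9, which also bears a trifluoromethyl group. The reaction as drawn is `C/[N:5]=[CH:7]/[CH:1]=[C:9](/C(F)(F)F)[O:4][C:8](C)=O>>C[N:5](/[CH:7]=[CH:1]\[C:9](C(F)(F)F)=[O:4])[C:8](C)=O`. The step drawn here, read from left to right, is a 1,5-shift of an acyl group from oxygen to nitrogen.

The reactant is an imine and an enol acetate in one open chain, and the atoms run N5, C7, C1, C9, O4, C8. Double bonds join N5 to C7 and C1 to C9. As drawn, C7 and O4 lie on the same side of the double bond between C1 and C9. The product is also an open chain, with an amide at N5 and a trifluoromethyl ketone at C9. As drawn, N5 and C9 lie on the same side of the double bond between C7 and C1.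

Comparing the two sides, N5-C8 is the new bond and O4-C8 is lost. The acetyl group therefore sits on N5 in the product, and O4 has become the ketone oxygen. Along the chain, N5-C7 drops to a single bond, C7-C1 rises to a double bond, C1-C9 drops to a single bond and C9-O4 rises to a double bond.

Everything here is at B3LYP-D3(BJ)/def2-SVP in the gas phase, the geometries and harmonic frequencies too; throughout this class one molecule becomes another; the two reaction energies told here are taken between the reactant and the product, each at its lowest located minimum, as the product side's energy less the reactant side's; free energies are for ideal gases at 298.15 K, each species at 1 atm. This step's reaction energy: -11.8 kcal/mol in electronic energy, -10.7 kcal/mol in free energy; the correction is +1.1 kcal/mol. Taking every class together, over 14,077 computed steps in which one molecule becomes another, none larger than 26 non-hydrogen atoms, the median correction is 0.0 kcal/mol, four in five from -1.7 kcal/mol to +2.8 kcal/mol; for a step whose class is not counted, that gives: the electronic reaction energy as it stands, margin 2.8 kcal/mol. Counting this class alone, 156 steps give a median correction of +1.4 kcal/mol, four in five between +0.5 kcal/mol and +2.4 kcal/mol; this step's own correction lies inside that range. To estimate the reaction energy in free energy of a further step of this class, add 1.4 kcal/mol to its electronic reaction energy and allow 1.0 kcal/mol (how far that range reaches from its median); the margins told here describe the correction's spread, not the reaction energy's accuracy. This step by the coarser rule: -11.8 kcal/mol unchanged, against -10.7 kcal/mol from the calculation, a gap of 1.1 kcal/mol, inside that rule's margin of 2.8 kcal/mol. The class's rule on this step: -11.8 kcal/mol plus 1.4 kcal/mol gives -10.4 kcal/mol, 0.3 kcal/mol from the computed -10.7 kcal/mol, inside the class's margin of 1.0 kcal/mol; here the class's rule comes nearer.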